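Which bonds have to be made, and which have to change, among the labelled atoms of `CC(=O)[C:3]#[N+:2][O-:4].O=[N+]([O-])/[CH:6]=[CH:8]/C(F)(F)F>>CC(=O)[C:3]1=[N:2][O:4][C@@H:8](C(F)(F)F)[C@@H:6]1[N+](=O)[O-]`?

As drawn, from left to right, this step is a 1,3-dipolar cycloaddition of a nitrile oxide to an alkene.

What is new in the product? Two bonds are new. C3-C6 forms between the carbon end of the nitrile oxide and one alkene carbon. O4-C8 forms between the oxygen end of the nitrile oxide and the other alkene carbon.

What happens to the bonds already present? Nothing is drawn as breaking: every pair of atoms joined at the start stays joined. C3-N2 is drawn as a triple bond in the nitrile oxide and as a double bond in the product. C6-C8 drops to a single bond. N2-O4 is drawn as a single bond on both sides, so the drawing shows no change in it.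

What does the nitrile oxide carry? In `CC(=O)[C:3]#[N+:2][O-:4]` the chain of reacting atoms runs C3, N2, O4, with a formal positive charge on N2 and a formal negative charge on O4. C3 bears an acetyl group: its carbonyl carbon is bonded directly to C3, and a methyl group stands on the far side of that carbonyl carbon. The carbonyl group itself takes no part in the bonds listed above.

What does the alkene carry? In `O=[N+]([O-])/[CH:6]=[CH:8]/C(F)(F)F` each alkene carbon bears one hydrogen and one group. C6 bears a nitro group, bonded through its nitrogen, and C8 bears a trifluoromethyl group. The two groups are drawn trans across C6-C8.

Which way round do the partners join? The carbon that bears the acetyl group, C3, meets the carbon that bears the nitro group, C6. The oxygen O4 meets the carbon that bears the trifluoromethyl group, C8.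

What stands at the end? The product `CC(=O)[C:3]1=[N:2][O:4][C@@H:8](C(F)(F)F)[C@@H:6]1[N+](=O)[O-]` has a five-membered ring, which runs C3, N2, O4, C8, C6 and closes back to C3. The formal charges on N2 and O4 are gone, while the nitro group keeps its own. The acetyl group stays on C3, the nitro group on C6 and the trifluoromethyl group on C8, and C6 and C8 each keep their hydrogen.

And between the two ends? At the saddle point the reacting atoms form a ring of five atoms.

How far a bond has come means the share that it has made of its change in Wiberg bond order between the path's two ends; energies are electronic, at B3LYP-D3(BJ)/def2-SVP, in the gas phase, counted from the complex of the two partners. The step has a barrier of 13.7 kcal/mol and a reaction energy of -31.8 kcal/mol. The saddle point has C3-C6 at 2.21 Å (bond order 0.30) and O4-C8 at 2.17 Å (bond order 0.27). There the two forming bonds have come 30% of their way on the mean; in its class, 1,461 steps computed alike, the median is 26% and eight of ten lie between 21% and 31%: this step lies at the upper edge of that span, within a point of its end. Halved at the median of their reaction energies, -34.6 kcal/mol, these steps show a median of 24% at the saddle points of the more downhill half and of 29% in the other half: in this class the bonds have come less far at the saddle points of the more downhill steps; this step is of the less downhill half. Three classes computed alike, in the order of their median reaction energies, each with that median and with the median of how far the bonds have come at its saddle points: this step's own class, 1,461 steps: -34.6 kcal/mol, 26%; 165 steps of the kind a hetero-Diels-Alder reaction of a heterodiene with an alkene: -29.0 kcal/mol, 35%; 210 steps of the kind a Diels-Alder reaction of an azine with an alkene: -7.0 kcal/mol, 42%. A next step of this step's class has 5 points to allow for around the class's median: eight of ten or more of its steps keep within that; less far the more downhill that next step is. For steps of this kind the more reliable ωB97M-V/def2-TZVP puts the reaction energy about 10 kcal/mol lower than B3LYP-D3(BJ)/def2-SVP does, which would make it about -42 kcal/mol for this step. At ωB97M-V/def2-TZVP the median reaction energy for this step's class would be about -45 kcal/mol in place of -34.6 kcal/mol. At ωB97M-V/def2-TZVP the median reaction energy for the Diels-Alder reaction of an azine with an alkene would be about -13 kcal/mol in place of -7.0 kcal/mol.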